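`CCC[C:2](=[CH2:8])[N-:4][N+:3]#[C:6]c1ccccc1`

Question: which bonds change in the step below, what barrier does it have in two kinds of calculation, and what allowance does that leave for a next step of its class?

C2 carries a propyl group and is doubly bonded to C8, a methylene end with two hydrogens and no other substituent, while C6 carries a phenyl group. The reaction as drawn is `CCC[C:2](=[CH2:8])[N-:4][N+:3]#[C:6]c1ccccc1>>CCC[C:2]1=[N:4][N:3]=[C:6](c2ccccc2)[CH2:8]1`. As drawn, from left to right, this step is a 1,5-electrocyclisation of an N-vinyl nitrile imine.

In the reactant, the five atoms C8, C2, N4, N3 and C6 form one open chain, with C8 and C6 as its two ends. The propyl group branches off this chain at C2, and the phenyl group branches off at C6. N4 is bonded to C2 and N3 alone and bears a formal negative charge. N3 is bonded to N4 and C6 alone and bears a formal positive charge. C6-N3 is drawn as a triple bond.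

One bond forms, C6-C8, and it joins the two ends of the chain. No bond breaks, and no hydrogen changes its atom, so reactant and product are isomers. C2-C8 drops to a single bond, and N4-C2 rises to a double bond. C6-N3 is drawn as a double bond in the product. What is new in the product is a ring of five atoms, free of formal charges, in which C8 is a methylene link between C2, still bearing the propyl group, and C6, still bearing the phenyl group.

Geometries from B3LYP-D3(BJ)/def2-SVP; on them electronic energies in the gas phase, barriers from the reactant at its lowest located minimum. -5.2 kcal/mol: by so much this step's barrier moves from M06-2X/def2-TZVP, 18.5 kcal/mol, to ωB97M-V/def2-TZVP, 13.3 kcal/mol. Eight of ten of the 100 steps of its class computed alike show a move between -5.1 kcal/mol and -3.7 kcal/mol, with a median of -4.1 kcal/mol: this step lies under the lower end of that span. The barrier at M06-2X/def2-TZVP with the class's median added came within 1.0 kcal/mol of the barrier at ωB97M-V/def2-TZVP in eight of ten or more of these steps: allow for as much on a next step of the class. For this step the sum did not come within the allowance: 14.4 kcal/mol, 1.1 kcal/mol from its barrier at ωB97M-V/def2-TZVP; without the median added the miss is 5.2 kcal/mol; this step is one of the 100 steps counted.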